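Two bonds have to be made in `C1C[N+:7]([O-:8])=[CH:5]C1.CC(=O)OCC[C:6]#[CH:4]>>CC(=O)OCC[C:6]1=[CH:4][O:8][N:7]2CCC[C@H:5]21`: C5-C6 and O8-C4. None has to be broken outright. As drawn, C5-N7 drops to a single bond and C6-C4 drops from a triple to a double bond.

In the five-membered ring of `[O-:8][N+:7]1=[CH:5]CCC1`, C5 is the carbon joined to N7 by the double bond, and N7 also carries O8; N7 bears a formal plus charge and O8 a formal minus charge. In `[CH:4]#[C:6]CCOC(C)=O`, C4 is the terminal carbon of the triple bond and C6 the inner one, which carries a chain of two methylene groups ending at the oxygen of the ester group. The drawing joins C5 to the inner carbon and O8 to the terminal one. In `CC(=O)OCC[C:6]1=[CH:4][O:8][N:7]2CCC[C@@H:5]12`, a new five-membered ring of C5, C6, C4, O8 and N7 shares C5-N7 with the old ring, both formal charges are gone, and C5 has become a stereocentre.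

As drawn, from left to right, this step is a 1,3-dipolar cycloaddition of a nitrone to an alkyne.

Now the path, from the reactant end. Unless something else is named, an energy here is an electronic energy at B3LYP-D3(BJ)/def2-SVP in the gas phase and a barrier is counted from the complex of the two partners. The bond orders are of Wiberg's kind, in the IAO basis and the charges are IAO charges. The pairs of atoms to watch are C5 with C6 and O8 with C4. 25% of the way along the stretch of the path in which the bonds change, the electronic energy at B3LYP-D3(BJ)/def2-SVP in the gas phase lies 13.4 kcal/mol above the complex of the two partners; C5-C6 measures 2.44 Å (bond order 0.14), O8-C4 measures 2.22 Å (0.17).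

The reacting atoms C5, C6, C4, O8 and N7 form a ring of five atoms at the transition state. Where on the stretch does that transition state lie? 43% of the stretch of the path in which the bonds change lies before the transition state.

How high does the transition state stand? The calculation gives a barrier that comes to 16.8 kcal/mol above the complex of the two partners, in electronic energy at B3LYP-D3(BJ)/def2-SVP in the gas phase. Beside it stands a barrier that comes to 19.9 kcal/mol above the complex of the two partners, in electronic energy at ωB97M-V/def2-TZVP//B3LYP-D3(BJ)/def2-SVP in the gas phase.

Is this transition state early or late? Early or late is judged here by the bond orders: on average the two forming bonds have come 33% of their way at the transition state (early under 40%, late over 60%), which makes it early; the place on the way, in per cent of the stretch, is a second measure.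

And which of the two new bonds has come further there? C5-C6 and O8-C4 are about equally far along at the transition state.

The same two bonds come up again, C5-C6 and O8-C4. 75% of the way along the stretch of the path in which the bonds change, the electronic energy at B3LYP-D3(BJ)/def2-SVP in the gas phase lies 1.8 kcal/mol below the complex of the two partners; C5-C6 measures 1.86 Å (bond order 0.76), O8-C4 measures 1.70 Å (0.78). The path goes on beyond the point at 75% of that stretch: the energy there is still 35.8 kcal/mol above the minimum at the product end of the path. The step has a -37.6 kcal/mol reaction energy between the minima at the two ends of the path, in electronic energy at B3LYP-D3(BJ)/def2-SVP in the gas phase.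

Do C5-C6 and O8-C4 change together, or one after the other? Along the path C5-C6 and O8-C4 change together.

At which point of the stretch does each new bond reach the middle of its change? C5-C6 reaches half of its change at 55% of the stretch of the path in which the bonds change, and O8-C4 reaches half of its change at 56% of that stretch.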